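`C[CH2:5][OH:9].FC(F)(F)[C:4](C1CC1)=[O:6]`

Two bonds have to be made, H5-C4 and H9-O6, and two have to be broken, H5-C5 and O9-H9, in `C[CH2:5][OH:9].FC(F)(F)[C:4](C1CC1)=[O:6]>>C[CH:5]=[O:9].FC(F)(F)[C@H:4](C1CC1)[OH:6]`. As drawn, from left to right, this step is an uncatalysed transfer of two hydrogens from an alcohol to a carbonyl group. What do you have on the left? The alcohol is ethanol, `C[CH2:5][OH:9]`: C5 bears a methyl group, O9 and two hydrogens, one of which is H5, and O9 bears H9. The carbonyl partner is a ketone, `[O:6]=[C:4](C1CC1)C(F)(F)F`: C4 is double-bonded to O6 and carries a trifluoromethyl group and a cyclopropyl group. Where does each hydrogen go? H5 passes from C5 to C4, and H9 passes from O9 to O6. And the two carbon-oxygen bonds? C5-O9 rises to a double bond, which gives acetaldehyde, `C[CH:5]=[O:9]`. C4-O6 drops to a single bond, which gives the alcohol `[OH:6][C@@H:4](C1CC1)C(F)(F)F`. What do you see at C4 on the right? It bears four different groups: H5, the hydroxyl group of O6, the trifluoromethyl group and the cyclopropyl group, and the drawing gives it one configuration. One level serves throughout, B3LYP-D3(BJ)/def2-SVP, and the energies are electronic; every barrier is taken from the separated molecules; a solvent model enters by single points alone, on the geometries optimised in the gas phase. In the gas phase this step's barrier is 16.8 kcal/mol; in a conductor-like polarizable continuum model of toluene it is 18.3 kcal/mol; that makes a shift of +1.5 kcal/mol. With 249 steps of this class counted, the median shift of the barrier is +1.4 kcal/mol; eight of ten lie between +1.0 kcal/mol and +1.7 kcal/mol; this step, itself counted, lies within that span. For a further step that belongs to this class, the class's rule gives that step's barrier in the conductor-like model of toluene as the one in the gas phase plus 1.4 kcal/mol, in most cases within 0.4 kcal/mol, the span's greatest distance from the median; the margin takes up the spread of the shift: how near a continuum model comes to a real solvent is another matter. For the step at hand, 16.8 kcal/mol plus 1.4 kcal/mol gives 18.2 kcal/mol, and the calculation in the conductor-like model of toluene has 18.3 kcal/mol, so that 0.1 kcal/mol lies between the two, inside the margin; the barrier in the gas phase, left as it is, lies 1.5 kcal/mol from the value computed in the conductor-like model of toluene.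

How often such an estimate holds was counted on some computed cases of the class; for further cases it may hold less often.

On the same geometries the more reliable ωB97M-V/def2-TZVP gives this step a gas-phase barrier of 26.4 kcal/mol.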